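In `C[C:7](=[CH2:1])[O:3][CH2:5][C:9]#[C:8]c1cccnc1>>C[C:7]([CH2:1][C:8](c1cccnc1)=[C:9]=[CH2:5])=[O:3]`, a methyl group sits on C7, which is bonded to the methylene end C1 and to O3. C5 is a methylene between O3 and the alkyne carbon C9, and a pyridine ring sits on the other alkyne carbon, C8. The step drawn here, read from left to right, is a propargyl Claisen-type [3,3]-sigmatropic rearrangement to an allene. What must change? C1-C8 forms and O3-C5 breaks. In the same step C7-O3 rises to a double bond, C1-C7 drops to a single bond, C8-C9 drops from a triple to a double bond, and C5-C9 gains double-bond character. The reacting atoms C1, C7, O3, C5, C9 and C8 form a ring of six atoms at the transition state.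

How hard should that be, judged from the structures alone? The forecaster reasoned that the methyl group should help the forming bond and trim the barrier slightly. It expected the pyridine ring to stabilize the transition state and the product comparably. The forecaster argued that bending the alkyne toward an allene would be the main cost. It expected this cost to keep the barrier above those of simple ionic additions.

And the overall energy? The forecaster reasoned that gaining a carbon-oxygen double bond at the expense of a carbon-carbon double bond should pay strongly. It expected the allene to give some of that gain back. Conjugation with the pyridine ring should recover part of that loss. The forecaster concluded that the step should run clearly downhill.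

A number means nothing until its terms are fixed. Energies are given in electronic energy at ωB97M-V/def2-TZVP//B3LYP-D3(BJ)/def2-SVP in the gas phase and a barrier is counted from the reactant at its lowest located minimum, unless something else is named. The climb to the saddle point then comes out as a 32.7 kcal/mol barrier at ωB97M-V/def2-TZVP//B3LYP-D3(BJ)/def2-SVP in the gas phase, in electronic energy, above the reactant at its lowest located minimum. The blind forecast of 30.0 kcal/mol for the barrier in electronic energy above the reactant at its lowest located minimum at ωB97M-V/def2-TZVP//B3LYP-D3(BJ)/def2-SVP in the gas phase came out 2.7 kcal/mol too low.

Does the answer depend on where the count begins? Starting where the path itself begins gives a 29.7 kcal/mol barrier at ωB97M-V/def2-TZVP//B3LYP-D3(BJ)/def2-SVP in the gas phase, in electronic energy, above the minimum at the reactant end of the path.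

What does the choice of method do to the number? The barrier in electronic energy above the reactant at its lowest located minimum in the gas phase, always with the saddle point and the minima on both sides as optimised at B3LYP-D3(BJ)/def2-SVP, comes to 28.1 kcal/mol at B3LYP-D3(BJ)/def2-SVP, 25.4 kcal/mol at B3LYP-D3(BJ)/6-31G(d), 33.3 kcal/mol at ωB97X-D/def2-TZVP and 32.7 kcal/mol at ωB97M-V/def2-TZVP. Against the level of the geometries, the smaller basis set offers one comparison: going from B3LYP-D3(BJ)/def2-SVP to B3LYP-D3(BJ)/6-31G(d)//B3LYP-D3(BJ)/def2-SVP, in electronic energy in the gas phase, lowers the barrier, counted from the reactant at its lowest located minimum, by 2.7 kcal/mol. The other functional offers a second: going from B3LYP-D3(BJ)/def2-SVP to ωB97X-D/def2-TZVP//B3LYP-D3(BJ)/def2-SVP, in electronic energy in the gas phase, raises the barrier, counted from the reactant at its lowest located minimum, by 5.2 kcal/mol.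

What does a continuum around the molecule change? At B3LYP-D3(BJ)/def2-SVP, in electronic energy, a conductor-like polarizable continuum model of acetonitrile in place of the gas phase moves the barrier, counted from the reactant at its lowest located minimum, by 0.5 kcal/mol: the two values count as about the same. At B3LYP-D3(BJ)/def2-SVP, in electronic energy, the SMD (solvation model based on density) continuum model of acetonitrile in place of the gas phase moves the barrier, counted from the reactant at its lowest located minimum, by 0.2 kcal/mol: the two values count as about the same. Then the second solvent. At B3LYP-D3(BJ)/def2-SVP, in electronic energy, a conductor-like polarizable continuum model of toluene in place of the gas phase moves the barrier, counted from the reactant at its lowest located minimum, by 0.2 kcal/mol: the two values count as about the same. At B3LYP-D3(BJ)/def2-SVP, in electronic energy, the SMD (solvation model based on density) continuum model of toluene in place of the gas phase moves the barrier, counted from the reactant at its lowest located minimum, by 0.0 kcal/mol: the two values count as about the same.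

Where does the step lead? The step shows a -24.4 kcal/mol reaction energy at B3LYP-D3(BJ)/def2-SVP in the gas phase, in electronic energy, between the minima at the two ends of the path. It also shows a -24.2 kcal/mol reaction energy at ωB97M-V/def2-TZVP//B3LYP-D3(BJ)/def2-SVP in the gas phase, in electronic energy, between the minima at the two ends of the path. Beside these stands a -23.3 kcal/mol reaction energy at ωB97M-V/def2-TZVP//B3LYP-D3(BJ)/def2-SVP in the gas phase, in electronic energy, between the reactant and the product, each at its lowest located minimum. The blind forecast of -16.0 kcal/mol for the reaction energy in electronic energy between the reactant and the product, each at its lowest located minimum at ωB97M-V/def2-TZVP//B3LYP-D3(BJ)/def2-SVP in the gas phase came out 7.3 kcal/mol too high.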